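I start with what is drawn. The two reactants are `C[SiH:3](C)[O:8]/[CH:9]=[CH:4]\[CH:7]=[N:2]\c1ccc(C#N)cc1` and `C/[N:2]=[CH:7]/[CH:4]=[CH:9]\[O:8][SiH:3](C)C`. Both carry a silicon atom, Si3, with two methyl groups and one hydrogen, and Si3 sits on O8. O8 is bonded to C9, C9 is double-bonded to C4, C4 is bonded to C7, and C7 is double-bonded to N2. N2 carries the group that varies: 4-cyanophenyl in one member, methyl in the other. Nothing else differs.

Now the change itself: `C[SiH:3](C)[O:8]/[CH:9]=[CH:4]\[CH:7]=[N:2]\c1ccc(C#N)cc1>>C[SiH:3](C)[N:2](c1ccc(C#N)cc1)/[CH:7]=[CH:4]\[CH:9]=[O:8]`. Silicon moves from one end of the chain to the other. N2-Si3 forms and O8-Si3 breaks. C7-C4 and C9-O8 each rise to a double bond. N2-C7 and C4-C9 each drop to a single bond. The varied group sits directly on an atom that gains a bond. I note that and move on.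

From these structures the forecaster reasoned that the methyl group would leave the lone pair on N2 rich and open. It reasoned that the 4-cyanophenyl ring would pull density away from N2, and that this nitrogen would be a weaker donor toward silicon. It thought the ring would also have to rotate beside the methyl groups on silicon, and that this would cost further energy. It argued that the ring could stabilize negative charge on the framework, and that this would partly offset the loss. The forecaster concluded that the methyl member would have the lower barrier, and it guessed how wide the gap would be.

Now the energies. What follows is electronic energy at ωB97M-V/def2-TZVP on geometries from B3LYP-D3(BJ)/def2-SVP in the gas phase wherever nothing else is named, with each barrier counted from the reactant at its lowest located minimum. The blind forecast that the methyl member would have the lower barrier holds: the barrier in electronic energy above the reactant at its lowest located minimum at ωB97M-V/def2-TZVP//B3LYP-D3(BJ)/def2-SVP in the gas phase for the methyl member, 3.6 kcal/mol, is lower than that for the 4-cyanophenyl member, 7.3 kcal/mol. On the width of the gap, the blind forecast of 2.5 kcal/mol for the gap by which the methyl member would lie below the other, both barriers taken in electronic energy above the reactant at its lowest located minimum at ωB97M-V/def2-TZVP//B3LYP-D3(BJ)/def2-SVP in the gas phase, came out 1.2 kcal/mol too small, which counts as a hit. I want the plain difference between the two members next. The barrier in electronic energy above the reactant at its lowest located minimum at ωB97M-V/def2-TZVP//B3LYP-D3(BJ)/def2-SVP in the gas phase of the 4-cyanophenyl member lies 3.7 kcal/mol above that of the methyl member.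

That closes the energy question for now. I look inside the transition states. The varied group stands on N2. The next bond to ask about is N2-Si3. By bond order is meant the Wiberg bond order in the IAO basis, at B3LYP-D3(BJ)/def2-SVP. N2-Si3 at the transition state of the methyl member, 2.04 Å, is shorter than that bond at the transition state of the 4-cyanophenyl member, 2.10 Å.

Next comes O8-Si3, the bond that breaks. I read both distances, one member at a time. In the calculation, the 4-cyanophenyl member shows 2.10 Å for N2-Si3 and 1.89 Å for O8-Si3 at the transition state of the 4-cyanophenyl member. The optimised structure of the methyl member has 2.04 Å for N2-Si3 and 1.86 Å for O8-Si3 at the transition state of the methyl member.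

How evenly do the bonds change? The two members are about the same in the O8-Si3 distance, the mean share of their change in bond order that the two forming and breaking bonds have made and the synchronicity, all at the transition state. Which bond has come further in the methyl member? At the transition state of the methyl member, N2-Si3 is further along than O8-Si3. Where on the path do the two saddle points sit? The transition state is central in both members.

I commit to one more question: where does the step end? The reaction energy in electronic energy between the separate, relaxed molecules of the two sides at ωB97M-V/def2-TZVP//B3LYP-D3(BJ)/def2-SVP in the gas phase for the 4-cyanophenyl member, 3.2 kcal/mol, is higher than that for the methyl member, 0.0 kcal/mol.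

Last, I go back to the two barriers once more. The barrier in electronic energy above the reactant at its lowest located minimum at B3LYP-D3(BJ)/def2-SVP in the gas phase for the 4-cyanophenyl member, 8.4 kcal/mol, is higher than that for the methyl member, 3.6 kcal/mol.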